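`CC[N-:7]/[N+:5](C)=[N:2]/C.FC(F)(F)[C:8]#[CH:1]>>CC[N:7]1[N:5](C)[N:2](C)[C:8](C(F)(F)F)=[CH:1]1`

`CC[N-:7]/[N+:5](C)=[N:2]/C.FC(F)[C:8]#[CH:1]>>CC[N:7]1[N:5](C)[N:2](C)[C:8](C(F)F)=[CH:1]1`

The two reactions drawn here belong to one class: read from left to right, each is a 1,3-dipolar cycloaddition of an azimine to an alkyne.

Same in the trifluoromethyl member and the difluoromethyl member: the azimine, an open chain of three nitrogens. N7 carries the ethyl group and the formal negative charge. N5, in the middle, carries a methyl group and the formal positive charge. N2 carries the other methyl group and is double-bonded to N5. The partner in each case is a terminal alkyne: C1 bears a hydrogen, and C8 bears the fluorinated group.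

Two bonds form, the same two in both reactions: N2-C8 and N7-C1. No bond is drawn as breaking. N2-N5 drops to a single bond, and C8-C1 goes from a triple to a double bond.

The one thing changed is the group on C8, with three fluorines in the trifluoromethyl member and two fluorines plus a hydrogen in the difluoromethyl member. It sits directly on a reacting atom, one that gains a bond to N2.

Each product is a neutral five-membered ring of N7, N5, N2, C8 and C1, with the ethyl and methyl groups still on their nitrogens and a hydrogen on C1.

Which barrier is the lower is said only for gaps over 1.0 kcal/mol; one set of geometries, from the gas phase, serves both media; both members' barriers are counted from the separated molecules; every barrier below is an electronic energy at B3LYP-D3(BJ)/def2-SVP.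

The barriers in the gas phase are 14.0 kcal/mol for the trifluoromethyl member and 15.6 kcal/mol for the difluoromethyl member; the trifluoromethyl member's is the lower by 1.6 kcal/mol.

In a conductor-like polarizable continuum model of toluene one finds a barrier of 13.4 kcal/mol for the trifluoromethyl member and of 15.6 kcal/mol for the difluoromethyl member, a gap of 2.2 kcal/mol with the trifluoromethyl member as the lower.

From the gas phase to the conductor-like model of toluene the trifluoromethyl member's barrier moves by -0.6 kcal/mol and the difluoromethyl member's by 0.0 kcal/mol; taken as the difluoromethyl member's barrier less the trifluoromethyl member's, the gap is +1.6 kcal/mol in the gas phase and +2.2 kcal/mol in the conductor-like model of toluene, a move of 0.6 kcal/mol.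

Taking the counted pairs of the class together, 532 pairs of 359 reactions, by size, the median move is 2.0 kcal/mol for a barrier and 0.6 kcal/mol for a gap, and eight gaps of ten move by 1.2 kcal/mol or less; 355 of the pairs have a gap that is called in the gas phase: in the conductor-like model of toluene the order is kept in 325 of these, turned round in 2 and too close to call in 28; the count holds this pair too.

When a further pair of the class is taken up, the gap in the conductor-like model of toluene is usually found within 1.2 kcal/mol of the gap in the gas phase; a single barrier is another matter: its median move, 2.0 kcal/mol, is at least twice the gap's, 0.6 kcal/mol; these numbers leave aside how near the continuum model comes to the truth.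

For this pair the gap's move is 0.6 kcal/mol: within the 1.2 kcal/mol of eight in ten; the trifluoromethyl member has the lower barrier in the gas phase and in the conductor-like model of toluene alike: the order holds.

How often such an estimate holds was counted on some computed cases of the class; for further cases it may hold less often.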